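In `Cl[C:11]1=[CH:10][CH2:6][CH2:3][CH:1]=[CH:4]1.CN1C(=O)[CH:12]=[CH:13]C1=O>>Cl[c:11]1[cH:10][cH:6][cH:3][cH:1][cH:4]1.CN1C(=O)[CH2:12][CH2:13]C1=O`, the chlorine stands on C11, an inner carbon of the conjugated diene, whose double bonds are C1-C4 and C11-C10. C4, the other inner carbon, carries a hydrogen, as do the outer carbons C1 and C10. C10 is joined to C6, and C1 is joined to C3. C6 and C3 are the two methylene groups of the ring; they are bonded to each other and complete the six-membered carbocycle. Neither methylene carbon bears the chlorine, and neither is bonded to C11. In the second partner, C12 and C13 are the two alkene carbons of a five-membered imide ring. Each of them carries one hydrogen and is bonded to a carbonyl carbon, and the two carbonyl groups flank a nitrogen that bears a methyl group.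

Comparing the two sides of the arrow, H6 leaves C6 and H3 leaves C3, while H6 arrives on C12 and the former H3 on C13. The carbocycle ends as chlorobenzene, and the imide ring ends saturated at C12 and C13. The carbon-chlorine bond, the carbonyl groups and the methyl group on nitrogen stand unchanged on both sides, and the equation draws no bond between a carbon of one partner and a carbon of the other. Two bonds to hydrogen break, two form, and the remaining changes are changes of bond order within the two rings. How high is the saddle point of this step?

No structure was relaxed in a solvent: each number there rests on single points at the gas-phase geometries and is set against the gas phase; energies are electronic, at B3LYP-D3(BJ)/def2-SVP, the barrier counted from the complex of the two partners; 0.5 kcal/mol or less counts as about the same. For the passage of H6 to C12 and H3 to C13, the calculation gives a barrier of 22.5 kcal/mol in the gas phase. In the conductor-like model acetonitrile lowers the barrier by 1.2 kcal/mol and toluene lowers it by 0.6 kcal/mol. In SMD acetonitrile lowers the barrier by 0.8 kcal/mol and toluene lowers it by 0.2 kcal/mol: the second counts as about the same as in the gas phase. The conductor-like model and SMD lie within 0.5 kcal/mol of each other in the barrier, for each solvent. By charge is meant the IAO charge. The named atoms are, as drawn, the ring carbons C1, C3, C4, C6, C10 and C11, the alkene carbons C12 and C13, and the hydrogens H3 and H6; at them H6-C6 and C3-H3 break, H6-C12 and H3-C13 form, C12-C13 drops to a single bond, C6-C3, C6-C10, C3-C1 and C4-C11 gain double-bond character, and C1-C4 and C11-C10 lose double-bond character. The named atoms bear about as much charge, whatever its sign, at the transition state as at the reactant end of the path. Of every 100 steps computed alike whose named atoms bear about as much charge, signs aside, at the transition state, acetonitrile in the conductor-like model lowers the barrier in 46, leaves it about the same in 36 and raises it in 18: this step is one of the 46 with the lower barrier; in SMD acetonitrile lowers this step's barrier. This step's gas-phase barrier is better taken from ωB97M-V/def2-TZVP, which on the same geometries gives 32.3 kcal/mol.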